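`CO/[CH:6]=[CH:3]/[CH:8]=[CH2:9].C[C:5](C1CC1)=[S:1]`

Look at C9-C5 and C6-S1, the two bonds that have to be made in this reaction, with none to be broken outright: `CO/[CH:6]=[CH:3]/[CH:8]=[CH2:9].C[C:5](C1CC1)=[S:1]>>CO[C@H:6]1[CH:3]=[CH:8][CH2:9][C@@:5](C)(C2CC2)[S:1]1`. As drawn, from left to right, this step is a hetero-Diels-Alder reaction of a diene with a thiocarbonyl compound. What is the diene? It is `[CH2:9]=[CH:8]/[CH:3]=[CH:6]/OC`, a chain of four carbons, C9, C8, C3 and C6, with a methylene end at C9 and a methoxy group on C6. And its partner? That is `C[C:5](=[S:1])C1CC1`, where C5 carries a methyl group and a cyclopropyl group and is double-bonded to S1. Now follow the electrons' bookkeeping as you would on the board. C9-C5 forms at one end of the diene, and C6-S1 forms at the other. C5-S1 drops to a single bond. Inside the diene, C9-C8 drops to a single bond, C3-C6 drops to a single bond, and C8-C3 rises to a double bond. What do you get? You get `CO[C@H:6]1[CH:3]=[CH:8][CH2:9][C@@:5](C)(C2CC2)[S:1]1`, a ring of six atoms, in which C5 bears the methyl and cyclopropyl groups, S1 and C9, while C6 bears the methoxy group, a hydrogen and S1. Harmonic frequencies, geometries and energies all come from B3LYP-D3(BJ)/def2-SVP, gas phase; both barriers are heights above the separated molecules; throughout this class two molecules meet at the saddle point. A barrier with zero-point energy is the electronic barrier plus the change in the energy that vibrations retain at absolute zero. On this step a correction of +1.6 kcal/mol links the electronic barrier, 7.3 kcal/mol, to the barrier with zero-point energy, 8.9 kcal/mol. 148 steps counted for the class: a median correction of +1.4 kcal/mol, four in five between +0.9 kcal/mol and +1.8 kcal/mol; this step's correction lies inside that range. Adding 1.4 kcal/mol to the electronic barrier of each of these steps gave the one with zero-point energy to within 0.5 kcal/mol in at least four cases in five: the margin to keep. Tried on this step: 7.3 kcal/mol and 1.4 kcal/mol add up to 8.7 kcal/mol; the calculation gives 8.9 kcal/mol: 0.2 kcal/mol off, inside the margin.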